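How far along its path does the saddle point of this sulfine and this alkene lie, and where does that stand among steps of the same kind?

Start at the reactant end of the path, where no bond has yet started to change. The step as drawn reads `[CH2:5]=[S+:9][O-:3].C[C:4](C)=[CH:8]C(F)(F)F>>C[C:4]1(C)[O:3][S:9][CH2:5][C@@H:8]1C(F)(F)F`. The step drawn here, read from left to right, is a 1,3-dipolar cycloaddition of a sulfine (a thiocarbonyl oxide) to an alkene.

Take the sulfine, `[CH2:5]=[S+:9][O-:3]`. Its three heavy atoms make a chain: the methylene end C5, then S9, then O3. C5 is double-bonded to S9 and bears two hydrogens. S9 carries a formal positive charge. O3 is single-bonded to S9 and carries a formal negative charge.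

The alkene is `C[C:4](C)=[CH:8]C(F)(F)F`. Its double bond joins C4 and C8. C4 bears two methyl groups and no hydrogen. C8 bears one hydrogen and a trifluoromethyl group. The two ends of this double bond carry different groups, and the two ends of the sulfine are different atoms, so the labels matter here: C5 meets C8, and O3 meets C4. The methylene end bonds to the carbon with the trifluoromethyl group, and the oxygen bonds to the carbon with the two methyl groups.

Two bonds form in this step: the new bond C5-C8 and the new bond O3-C4. C5-S9 drops to a single bond, and C8-C4 drops to a single bond. As drawn, nothing breaks, and every atom stays attached to the neighbours it started with.

The product is `C[C:4]1(C)[O:3][S:9][CH2:5][C@@H:8]1C(F)(F)F`. Its ring has five members, running C4, O3, S9, C5, C8 and back to C4. The formal charges on S9 and O3 are gone as drawn. C4 keeps its two methyl groups, and C8 keeps its hydrogen and its trifluoromethyl group and is drawn as a stereocentre.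

At the saddle point, the reacting atoms form a ring of five atoms, and the shape is endo.

How far a bond has come means the share that it has made of its change in Wiberg bond order between the path's two ends; energies are electronic, at B3LYP-D3(BJ)/def2-SVP, in the gas phase, counted from the complex of the two partners. The barrier comes to 14.4 kcal/mol, the reaction energy to -39.5 kcal/mol. The saddle point in numbers: C5-C8 2.23 Å (bond order 0.37) and O3-C4 2.27 Å (bond order 0.26). The 299 steps of its class, computed alike, have a median of 37% for how far the two forming bonds have come at the saddle point, and eight of ten lie between 33% and 39%; here it is 32% on the mean: this step lies at the lower edge of that span, within a point of its end. Halved at the median of their reaction energies, -30.6 kcal/mol, these steps show a median of 36% at the saddle points of the more downhill half and of 38% in the other half: in this class the bonds have come less far at the saddle points of the more downhill steps; this step is of the more downhill half. Three classes, computed alike and ordered by their median reaction energies, each with that median and, behind it, the median of how far the bonds have come at its saddle points: 205 steps of the kind a 1,3-dipolar cycloaddition of a nitrile sulfide to an alkyne: -75.4 kcal/mol, 18%; this step's own class, 299 steps: -30.6 kcal/mol, 37%; 32 steps of the kind a [2+2] cycloreversion of a cyclobutanone to a ketene and an alkene: +22.7 kcal/mol, 52%. A next step of this step's class has 4 points to allow for around the class's median: eight of ten or more of its steps keep within that; less far the more downhill that next step is. The def2-SVP basis is too small for the bonds of oxidised sulfur. On the same geometries the more reliable ωB97M-V/def2-TZVP gives this step a barrier of 22.6 kcal/mol and a reaction energy of -33.0 kcal/mol. At ωB97M-V/def2-TZVP the median reaction energy for this step's class would be about -27 kcal/mol in place of -30.6 kcal/mol. At ωB97M-V/def2-TZVP the median reaction energy for the 1,3-dipolar cycloaddition of a nitrile sulfide to an alkyne would be about -83 kcal/mol in place of -75.4 kcal/mol.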